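Two bonds are at stake in `CCC(=O)[C:4]1=[CH:7][CH:2]=[CH:5][C@@:9]1(C)[CH:6]=O>>CCC(=O)[C@:4]1([CH:6]=O)[CH:7]=[CH:2][CH:5]=[C:9]1C`: C6-C4 forms and C6-C9 breaks. As drawn, from left to right, this step is a [1,5]-sigmatropic shift of an acyl group around a cyclopentadiene ring. Both sides carry a five-membered carbon ring. On the left C6, the aldehyde carbon, is bonded to C9, which also bears a methyl group; on the right it is bonded to C4, which bears the propanoyl group. Around the ring, C9-C5 and C7-C2 each rise to a double bond, and C4-C7 and C2-C5 each drop to a single bond.

How high is the saddle point that lies between these two structures? The answer needs a zero, a kind of energy, a level and a medium. Barriers are counted from the reactant at its lowest located minimum; unless something else is named they are given in electronic energy, in the gas phase, at ωB97M-V/def2-TZVP//B3LYP-D3(BJ)/def2-SVP. On that footing the calculation places the step at a 16.3 kcal/mol barrier in electronic energy above the reactant at its lowest located minimum at ωB97M-V/def2-TZVP//B3LYP-D3(BJ)/def2-SVP in the gas phase.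

Does that height change with the kind of energy counted? Zero-point energy is the energy of vibration that a molecule retains in its lowest vibrational state. With this term included, the climb comes to a 15.3 kcal/mol barrier in electronic energy with zero-point energy above the reactant at its lowest located minimum at ωB97M-V/def2-TZVP//B3LYP-D3(BJ)/def2-SVP in the gas phase. Enthalpy is the next kind, and for it the saddle point stands at a 15.0 kcal/mol barrier in enthalpy above the reactant at its lowest located minimum at ωB97M-V/def2-TZVP//B3LYP-D3(BJ)/def2-SVP in the gas phase. Going from electronic energy to enthalpy at B3LYP-D3(BJ)/def2-SVP in the gas phase lowers the barrier, counted from the reactant at its lowest located minimum, by 1.3 kcal/mol. For free energy the harmonic treatment yields a 16.2 kcal/mol barrier in free energy (harmonic, 1 atm) above the reactant at its lowest located minimum at ωB97M-V/def2-TZVP//B3LYP-D3(BJ)/def2-SVP in the gas phase. A change of standard state brings a 16.2 kcal/mol barrier in free energy (harmonic, 1 M) above the reactant at its lowest located minimum at ωB97M-V/def2-TZVP//B3LYP-D3(BJ)/def2-SVP in the gas phase. Treating the low modes separately brings a 15.9 kcal/mol barrier in free energy (low modes after Grimme, 1 atm) above the reactant at its lowest located minimum at ωB97M-V/def2-TZVP//B3LYP-D3(BJ)/def2-SVP in the gas phase. Both choices applied at once give a 15.9 kcal/mol barrier in free energy (low modes after Grimme, 1 M) above the reactant at its lowest located minimum at ωB97M-V/def2-TZVP//B3LYP-D3(BJ)/def2-SVP in the gas phase.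

Does it change with the level of theory, on the same geometries? On the geometries optimised at B3LYP-D3(BJ)/def2-SVP, the saddle point's and those of the minima on both sides, the barrier in electronic energy above the reactant at its lowest located minimum in the gas phase comes to 16.0 kcal/mol at B3LYP-D3(BJ)/def2-SVP, 16.3 kcal/mol at B3LYP-D3(BJ)/6-31G(d), 15.3 kcal/mol at M06-2X/6-31G(d), 14.8 kcal/mol at M06-2X/def2-TZVP and 16.3 kcal/mol at ωB97M-V/def2-TZVP. Taking the other methods in turn, set against B3LYP-D3(BJ)/def2-SVP, B3LYP-D3(BJ)/6-31G(d)//B3LYP-D3(BJ)/def2-SVP moves the barrier, counted from the reactant at its lowest located minimum, by 0.3 kcal/mol, which counts as about the same, both in electronic energy in the gas phase. For the next one, set against B3LYP-D3(BJ)/def2-SVP, M06-2X/6-31G(d)//B3LYP-D3(BJ)/def2-SVP moves the barrier, counted from the reactant at its lowest located minimum, by 0.7 kcal/mol, which counts as about the same, both in electronic energy in the gas phase. And for the last, set against B3LYP-D3(BJ)/def2-SVP, M06-2X/def2-TZVP//B3LYP-D3(BJ)/def2-SVP lowers the barrier, counted from the reactant at its lowest located minimum, by 1.2 kcal/mol, both in electronic energy in the gas phase.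

Does a surrounding continuum move it? Two solvents stand in the calculation, each under two models. For the one, going from the gas phase to a conductor-like polarizable continuum model of acetonitrile at B3LYP-D3(BJ)/def2-SVP, in electronic energy, raises the barrier, counted from the reactant at its lowest located minimum, by 1.1 kcal/mol. With its second model, going from the gas phase to the SMD (solvation model based on density) continuum model of acetonitrile at B3LYP-D3(BJ)/def2-SVP, in electronic energy, raises the barrier, counted from the reactant at its lowest located minimum, by 1.2 kcal/mol. For the other solvent, going from the gas phase to a conductor-like polarizable continuum model of toluene at B3LYP-D3(BJ)/def2-SVP, in electronic energy, moves the barrier, counted from the reactant at its lowest located minimum, by 0.6 kcal/mol, which counts as about the same. And under the remaining model, going from the gas phase to the SMD (solvation model based on density) continuum model of toluene at B3LYP-D3(BJ)/def2-SVP, in electronic energy, moves the barrier, counted from the reactant at its lowest located minimum, by 0.7 kcal/mol, which counts as about the same.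

Where does the step lead? The step ends with a 3.3 kcal/mol reaction energy in electronic energy between the minima at the two ends of the path at ωB97M-V/def2-TZVP//B3LYP-D3(BJ)/def2-SVP in the gas phase. The calculation also arrives at a 4.1 kcal/mol reaction energy in electronic energy between the minima at the two ends of the path at B3LYP-D3(BJ)/def2-SVP in the gas phase.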